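I read the drawing before anything else: `CC(=O)OC[C:9]1=[CH:6][C@H:5](C)[O:7]1>>CC(=O)OC[C:9](/[CH:6]=[CH:5]/C)=[O:7]`. C5 carries a methyl group and one hydrogen. C6, next to it, carries one hydrogen. C9 carries a methylene, and that methylene carries the oxygen of an acetate ester. O7 is bonded to both C5 and C9. I count the ring on the left: four atoms, with one double bond inside. C5 is a stereocentre there. On the right the ring is gone. O7 is bonded to C9 alone, C5 and C6 share the double bond, and that alkene is drawn trans. No bond of the ester group changes.

I commit to the bookkeeping now. O7-C5 breaks. O7-C9 rises to a double bond. C9-C6 drops to a single bond. C6-C5 rises to a double bond.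

As drawn, from left to right, this step is a four-electron ring opening of a 2H-oxete.

Four questions stand open for me. How high is the barrier? From which point do I count it? How far does the number move when the level changes on the same geometries? Where does the step end?

I need an energy now. What follows is electronic energy at ωB97M-V/def2-TZVP on geometries from B3LYP-D3(BJ)/def2-SVP in the gas phase wherever nothing else is named, with each barrier counted from the reactant at its lowest located minimum. I take the climb first: the calculation finds a barrier of 24.6 kcal/mol in electronic energy above the reactant at its lowest located minimum at ωB97M-V/def2-TZVP//B3LYP-D3(BJ)/def2-SVP in the gas phase.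

Now the starting point. The reactant is one molecule, with no partner to separate from. The same saddle point also has a barrier of 24.6 kcal/mol in electronic energy above the minimum at the reactant end of the path at ωB97M-V/def2-TZVP//B3LYP-D3(BJ)/def2-SVP in the gas phase.

Now I hold the geometries still and change the level. I set the values side by side. The barrier in electronic energy above the reactant at its lowest located minimum in the gas phase, always with the saddle point and the minima on both sides as optimised at B3LYP-D3(BJ)/def2-SVP, comes to 22.2 kcal/mol at B3LYP-D3(BJ)/def2-SVP, 21.7 kcal/mol at B3LYP-D3(BJ)/6-31G(d), 25.5 kcal/mol at PBE0-D3(BJ)/def2-SVP, 24.5 kcal/mol at ωB97X-D/6-311+G(d,p) and 24.6 kcal/mol at ωB97M-V/def2-TZVP.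

I take the shifts in turn, three of them, each measured against the level of the geometry. Going from B3LYP-D3(BJ)/def2-SVP to B3LYP-D3(BJ)/6-31G(d)//B3LYP-D3(BJ)/def2-SVP, in electronic energy in the gas phase, moves the barrier, counted from the reactant at its lowest located minimum, by 0.4 kcal/mol, which counts as about the same. On to the next one. Going from B3LYP-D3(BJ)/def2-SVP to PBE0-D3(BJ)/def2-SVP//B3LYP-D3(BJ)/def2-SVP, in electronic energy in the gas phase, raises the barrier, counted from the reactant at its lowest located minimum, by 3.4 kcal/mol. One comparison remains. Going from B3LYP-D3(BJ)/def2-SVP to ωB97X-D/6-311+G(d,p)//B3LYP-D3(BJ)/def2-SVP, in electronic energy in the gas phase, raises the barrier, counted from the reactant at its lowest located minimum, by 2.3 kcal/mol.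

That leaves the end of the path. The step has a reaction energy of -28.4 kcal/mol in electronic energy between the minima at the two ends of the path at B3LYP-D3(BJ)/def2-SVP in the gas phase. The path ends with a reaction energy of -24.5 kcal/mol in electronic energy between the minima at the two ends of the path at ωB97M-V/def2-TZVP//B3LYP-D3(BJ)/def2-SVP in the gas phase.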